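In `C1C[N+:9]([O-:1])=[CH:4]C1.COC(=O)[C:3]#[N:6]>>COC(=O)[C:3]1=[N:6][C@H:4]2CCC[N:9]2[O:1]1` two bonds form, C4-N6 and O1-C3, while C4-N9 drops to a single bond and N6-C3 goes from a triple to a double bond. One reactant is a cyclic nitrone, a ring of five atoms with three methylene groups among them. Its N9 carries a formal positive charge and the oxygen O1, which stands outside the ring, a formal negative charge. N9 is joined to C4 by a double bond, and C4 bears one hydrogen and a ring methylene group. The other reactant is methyl cyanoformate. Its C3 bears the ester group, and its N6 is a terminal nitrogen with no substituent. The product has one new ring of five atoms, made up of C3, N6, C4, N9 and O1, and it carries no formal charges. C4 is now a stereocentre that keeps its hydrogen and belongs to both rings, and N9 belongs to both rings as well. C3 now bears O1 and the ester group.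

Of this reaction's class 32 reactions are computed by us and summarised on a card (the numbers of one class's reactions, counted together); each is, as drawn, a 1,3-dipolar cycloaddition of a nitrone to a nitrile; these reactions all pair a nitrone with a cyanoformate ester, a carbamoyl cyanide, a sulfonyl cyanide or an N,N-disubstituted cyanamide. The setting: electronic energy, ωB97M-V/def2-TZVP//B3LYP-D3(BJ)/def2-SVP, the gas phase; a barrier is measured from the separated molecules. Half of the card's barriers lie under 7.8 kcal/mol, half over it; the middle eight tenths reach from 3.2 kcal/mol to 12.9 kcal/mol. How far the median of the others carries as an estimate, the members show: left out in turn and given it, they are missed by 3.6 kcal/mol on the mean; for 19% of them it lies within two kcal/mol. Estimated from the other members alone, this reaction's barrier is 8.3 kcal/mol. The barrier that the calculation finds for this reaction is 5.8 kcal/mol. The range of eight in ten of the card's barriers has this one inside it. Estimate and calculation lie 2.5 kcal/mol apart, the estimate too high; on the mean the card errs by 3.6 kcal/mol, so this miss is the smaller. At the saddle point, C4-N6: between 1.98 Å and 2.14 Å in eight of ten of the card's reactions, 2.07 Å by the card's estimate, 2.04 Å in the calculation; O1-C3: between 1.76 Å and 1.98 Å in eight of ten of the card's reactions, 1.82 Å by the card's estimate, 1.83 Å in the calculation.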